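`C[c:4]1[n:8][n:11][cH:10][n:2][n:1]1.C[C:3](C)=[CH2:6]>>C[C@:4]12[N:8]=[N:11][C@H:10]([N:2]=[N:1]1)[C:3](C)(C)[CH2:6]2`

`C[c:4]1[n:8][n:11][cH:10][n:2][n:1]1.C[C:3]([N+](=O)[O-])=[CH2:6]>>C[C@@:4]12[N:8]=[N:11][C@@H:10]([N:2]=[N:1]1)[C@:3](C)([N+](=O)[O-])[CH2:6]2`

The two reactions shown share their class: either one, taken from left to right as drawn, is a Diels-Alder reaction of an azine with an alkene or allene.

Start with what the two share. The methyl member and the nitro member both have the same six-membered ring on the left-hand side, made of the nitrogens N1, N2, N8 and N11 and the carbons C4 and C10. C4 carries a methyl group and C10 a hydrogen. Beside the ring stands an alkene whose double bond joins the methylene end C6 to C3, and C3 bears a methyl group in both members. The right-hand side is a single bicyclic molecule, with C4 and C10 as bridgeheads and three two-atom bridges between them: N8 and N11, N1 and N2, C6 and C3. Two new carbon-carbon bonds appear: C4-C6 forms and C10-C3 forms. C6-C3 drops to a single bond. In the old ring, C4-N1, C4-N8, N2-C10 and N11-C10 each drop to a single bond, while N1-N2 and N8-N11 each rise to a double bond. One group is changed. The other substituent on C3 is a methyl group in the methyl member and a nitro group, bound through its nitrogen, in the nitro member. It sits directly on C3, an atom whose bonds change, on both sides of each reaction.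

Neither the kind of energy nor the level changes: each number is an electronic reaction energy at B3LYP-D3(BJ)/def2-SVP; the same structures, those optimised in the gas phase, are used in both media; for both members the reaction energy is taken between the separate, relaxed molecules of the two sides, right-hand side less left-hand side; lower means more negative or less positive, and a lower member is named only where the two differ by more than 1.0 kcal/mol.

The reaction energies in the gas phase are -21.1 kcal/mol (the methyl member) and -19.7 kcal/mol (the nitro member); the two differ by 1.4 kcal/mol, with the methyl member the lower.

Taken in a conductor-like polarizable continuum model of acetonitrile, the reaction energy is -20.5 kcal/mol in the methyl member's case and -17.5 kcal/mol in the nitro member's; the two differ by 3.0 kcal/mol, with the methyl member the lower.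

Run the nitro member's reaction forwards and the methyl member's backwards, on paper: the energy of that exchange is the nitro member's reaction energy less the methyl member's.

The step from the gas phase to the conductor-like model of acetonitrile changes the reaction energy of the methyl member by +0.6 kcal/mol and that of the nitro member by +2.2 kcal/mol; the difference between the two changes by 1.6 kcal/mol, from +1.4 kcal/mol to +3.0 kcal/mol.

For this class the count runs over 319 pairs, which draw on 277 reactions: this change of medium shifts a reaction energy by 1.5 kcal/mol and the difference within a pair by 0.7 kcal/mol, median sizes; in eight pairs out of ten the difference changes by at most 1.3 kcal/mol; a lower member can be named in the gas phase in 233 pairs: in the conductor-like model of acetonitrile the same member is lower in 207, the other in none, and the call is too close in 26; this pair is one of the pairs counted for the class.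

If a pair is a new one of this class, the difference in the gas phase serves as the estimate in the conductor-like model of acetonitrile, to within 1.3 kcal/mol eight times out of ten; the ranking is kept in 207 of 233 ranked pairs; a difference changes by 0.7 kcal/mol in the median, a reaction energy on its own shifts by 1.5 kcal/mol: at least twice as much; the 1.3 kcal/mol reflects how the differences scatter, not how accurate the continuum model is.

This pair's own difference changes by 1.6 kcal/mol between the two settings, outside the rule's 1.3 kcal/mol; in the gas phase as in the conductor-like model of acetonitrile, the lower reaction energy belongs to the methyl member.

How often such an estimate holds was counted on some computed cases of the class; for further cases it may hold less often.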